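Can you walk me through what this ring does when it loses carbon dioxide, and what barrier belongs to that step?

Take the drawn reaction and read off the groups on and next to the reacting atoms: `CC(C)[CH2:8][c:6]1[n:1][o:3][c:7](=O)[o:4]1>>CC(C)[CH2:8][N:1]=[C:6]=[O:4].O=[C:7]=[O:3]`. The step drawn here, read from left to right, is a loss of carbon dioxide from a dioxazolone to an isocyanate (the Lossen type).

The reactant is a ring of five atoms: two carbons, one nitrogen and two oxygens. Its single substituent is an isobutyl group on C6, attached through the methylene carbon C8. C8 holds two hydrogens, and its other carbon neighbour is a branching carbon that bears two methyl groups. Beside C6 stand N1 and O4. N1 carries no substituent of its own, and its other ring neighbour is O3. O3 and O4 are both bound to C7, so C7 closes the ring between the two oxygens. C7 also carries a carbonyl oxygen outside the ring, and that oxygen stays doubly bound to C7 on both sides of the arrow. C6 and N1 remain neighbours on both sides as well.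

Now the changes. Two ring bonds break, N1-O3 and C7-O4, and these divide the ring into two fragments: one holds N1, C6 and O4, the other holds O3 and C7. C8-C6, the bond that ties the isobutyl group to the ring, also breaks, and the new bond C8-N1 forms. C6-O4 rises to a double bond, and O3-C7 rises to a double bond. The products are therefore two separate molecules: an isocyanate, whose nitrogen N1 now bears the isobutyl group and whose carbon C6 now has two double bonds, and carbon dioxide, built from C7, O3 and the carbonyl oxygen.

B3LYP-D3(BJ)/def2-SVP for energies, geometries and harmonic frequencies alike, an ideal gas at 298.15 K and 1 atm; in this class one molecule passes through the saddle point, and barriers count from the reactant at its lowest located minimum. Added here are the changes in zero-point energy and thermal enthalpy and the entropy term, which is minus the temperature times the change in entropy. This reaction's barrier: 38.7 kcal/mol in electronic energy, 34.9 kcal/mol in free energy; the correction is -3.8 kcal/mol. One molecule keeps its translation and nearly all its rotation: the entropy term alone comes to -1.3 kcal/mol. Four in five of 233 counted reactions of the class show a correction from -4.8 kcal/mol to -3.7 kcal/mol, median -4.2 kcal/mol; here it lies inside that range. Among these reactions a correction of -4.2 kcal/mol brought the electronic barrier to the one in free energy, within a margin of 0.6 kcal/mol, in at least four cases in five. Here: 38.7 kcal/mol less 4.2 kcal/mol leaves 34.5 kcal/mol, against 34.9 kcal/mol computed: 0.4 kcal/mol apart, inside the margin.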